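Start with the two partners as drawn, with nothing yet changed between them. One is `[CH:8]#[N+:5][CH2-:3]`, a three-atom chain in which the central N5 carries a formal positive charge, the methylene end C3 a formal negative one, and C8 is the other terminus with its single hydrogen. The other is the alkene `C/[CH:9]=[CH:1]/C(F)(F)F`, where C9 bears the methyl group and C1 bears the trifluoromethyl group, the two groups trans across the double bond. The product is `C[C@H:9]1[CH:8]=[N:5][CH2:3][C@@H:1]1C(F)(F)F`, a five-membered ring.

Reading reactants against product tells which bonds are involved. C8-C9 forms, which ties the methine end of the chain to the methyl-bearing alkene carbon. C3-C1 forms, which ties the methylene end to the carbon with the trifluoromethyl group. C9-C1 drops to a single bond inside the new ring. In the drawing, the link between C8 and N5 ends up as the double bond of the ring, and both formal charges are gone.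

What is open? How high is the climb, and where along the path is its top? How long are the two new bonds at points along the way, and how does the energy stand there? Does the ring close in one go, or is there a stop in between?

Two conventions are needed to follow the path. For the bonds, the charges are IAO charges and the bond orders are of Wiberg's kind, in the IAO basis. For the energies, energies are given in electronic energy at B3LYP-D3(BJ)/def2-SVP in the gas phase, unless something else is named, and a barrier is counted from the complex of the two partners.

The thing to watch on the way up is the pair of gaps between the chain ends and the alkene carbons. In the calculation, 25% into the stretch of the path in which the bonds change, the electronic energy at B3LYP-D3(BJ)/def2-SVP in the gas phase stands at 7.3 kcal/mol above the complex of the two partners; C8-C9 is 2.46 Å long (bond order 0.18), C3-C1 is 2.64 Å long (0.13).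

Where is the top of the hill? On the computed path, the transition state lies at 33% of the stretch of the path in which the bonds change, and judged by how far the bond changes have come, the transition state is early. The height of that top comes out as a 7.9 kcal/mol barrier in electronic energy above the complex of the two partners at B3LYP-D3(BJ)/def2-SVP in the gas phase. A single-point energy on the same geometries yields a 9.1 kcal/mol barrier in electronic energy above the complex of the two partners at ωB97M-V/def2-TZVP//B3LYP-D3(BJ)/def2-SVP in the gas phase.

Beyond the top, look again at the same two gaps and at where the energy stands relative to the starting complex. There, 51% into the stretch of the path in which the bonds change, the electronic energy at B3LYP-D3(BJ)/def2-SVP in the gas phase stands at 3.3 kcal/mol above the complex of the two partners; C8-C9 is 2.13 Å long (bond order 0.51), C3-C1 is 2.37 Å long (0.43).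

How far along does each new bond reach its midpoint? By the bond orders, C8-C9 is half changed at 50% of the stretch of the path in which the bonds change, and C3-C1 is half changed at 55% of that stretch.

That leaves the question of a stop on the way to the ring, and here the path has a single stage.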